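`C[C:1]1=[C:2](F)[CH2:4][S:8](=O)(=O)[CH2:9]1>>C[C:1]([C:2](F)=[CH2:4])=[CH2:9].O=[S:8]=O`
`C[C:1]1=[C:2](Br)[CH2:4][S:8](=O)(=O)[CH2:9]1>>C[C:1]([C:2](Br)=[CH2:4])=[CH2:9].O=[S:8]=O`
Each of the two reactions drawn here, read from left to right, is a cheletropic loss of sulfur dioxide from a 3-sulfolene to a diene.

Common to the fluoro member and the bromo member is a five-membered ring of C1, C2, C4, S8 and C9, with a double bond between C1 and C2. The sulfur S8 carries two oxygen atoms and joins the methylene carbons C4 and C9, and C1 bears a methyl group. In both reactions C4-S8 and C9-S8 break, and no bond forms between atoms that were unbonded. Within the carbon skeleton, C4-C2 rises to a double bond, C1-C9 rises to a double bond, and C2-C1 drops to a single bond. The one group that is changed is the halogen on C2: fluorine in the fluoro member, bromine in the bromo member. C2 belongs to neither breaking bond; it stands next to C4, which loses its bond to S8. The products are sulfur dioxide and a diene whose termini are the methylene carbons C4 and C9, with the methyl group on C1 and the halogen on C2.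

Which barrier is the lower is said only for gaps over 1.0 kcal/mol; the barriers are given in electronic energy, in the gas phase; the geometries come from B3LYP-D3(BJ)/def2-SVP for both levels; the two barriers have the same kind of zero: the reactant at its lowest located minimum. The fluoro member comes to a barrier of 19.9 kcal/mol at B3LYP/def2-SVP, the bromo member to one of 22.0 kcal/mol, a gap of 2.1 kcal/mol with the fluoro member as the lower. At B3LYP-D3(BJ)/def2-SVP, the fluoro member has a barrier of 20.0 kcal/mol and the bromo member one of 21.7 kcal/mol: the fluoro member has the lower barrier, by 1.7 kcal/mol. Between B3LYP/def2-SVP and B3LYP-D3(BJ)/def2-SVP the two barriers move by +0.1 kcal/mol (the fluoro member) and -0.3 kcal/mol (the bromo member): the gap (the bromo member's barrier less the fluoro member's) goes from +2.1 kcal/mol to +1.7 kcal/mol and so moves by 0.4 kcal/mol. Over 397 counted pairs, made of 293 reactions of this class, by size, the median move is 0.7 kcal/mol for a barrier and 0.5 kcal/mol for a gap, and eight gaps of ten move by 1.1 kcal/mol or less; among the 246 pairs with a called gap at B3LYP/def2-SVP the order is the same at B3LYP-D3(BJ)/def2-SVP for 192, the other way round for none and too close to call for 54; this pair is among those counted. Where a further pair of the class comes in, what the gap is at B3LYP/def2-SVP serves as the estimate at B3LYP-D3(BJ)/def2-SVP, and eight of ten stay within 1.1 kcal/mol of that; against a gap's 0.5 kcal/mol, a barrier's own median move is 0.7 kcal/mol: more, but not twice as much; how true either level is lies outside these numbers. For this pair the gap's move is 0.4 kcal/mol: within the 1.1 kcal/mol that covers eight cases of ten; the order of the two holds, with the fluoro member the lower at B3LYP/def2-SVP as at B3LYP-D3(BJ)/def2-SVP.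

How often such an estimate holds was counted on some computed cases of the class; for further cases it may hold less often.

On the same geometries the more reliable ωB97M-V/def2-TZVP gives barriers of 33.9 kcal/mol for the fluoro member and 35.8 kcal/mol for the bromo member.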